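Which bonds have to be made and broken in `C[C@H:1]1[CH:4]=[C:2](C2CCCC2)[CH2:6][C:9](=O)[O:3]1>>C/[CH:1]=[CH:4]/[C:2](C1CCCC1)=[CH2:6].O=[C:9]=[O:3]`, and what margin do I keep on the barrier of a further reaction like it?

As drawn, from left to right, this step is a retro-hetero-Diels-Alder loss of carbon dioxide from a 3,6-dihydro-2-pyranone to a diene.

Let us take the bonds one at a time, with the labelled drawing beside you. Two bonds break: C6-C9 and C1-O3. No bond forms between atoms that were apart; the other changes are changes of order between neighbours. C6-C2 rises to a double bond. C4-C1 rises to a double bond. O3-C9 rises to a double bond. C2-C4 drops to a single bond.

Now see where those bonds sit in the reactant. It is a cyclic ester with a six-membered ring of five carbons and one oxygen, and you can read the ring as C1, C4, C2, C6, C9, O3 and back to C1. The ring has one carbon-carbon double bond, C2-C4. C1 is a stereocentre: it bears a methyl group and one hydrogen, and it is bonded to the ring oxygen O3. C4 bears one hydrogen. C2 bears the cyclopentyl group. C6 is a methylene carbon lying between C2 and C9. C9 is the carbonyl carbon, with a doubly bonded oxygen outside the ring. C6-C9 and C1-O3 are the two ring bonds on either side of O3-C9, so cutting both leaves C9 and O3 as one unit and C1, C4, C2 and C6 as an open chain.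

On the right, the ring is gone and there are two molecules. The chain is a diene with a methylene end at C6: C4-C1 and C6-C2 are its double bonds, and C2-C4 is the single bond between them. The double bond C1-C4 is drawn trans, and the stereocentre at C1 is gone. The other molecule is carbon dioxide, in which C9 now bears two doubly bonded oxygens.

Counted from the reactant at its lowest located minimum; in this class one molecule passes through the saddle point; all at B3LYP-D3(BJ)/def2-SVP, geometries and harmonic frequencies too, as an ideal gas at 298.15 K and 1 atm.

From electronic to Gibbs free energy a barrier adds three changes: zero-point energy, thermal enthalpy, and entropy times minus the temperature.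

The barrier goes from 33.4 kcal/mol in electronic energy to 31.4 kcal/mol in free energy: by -2.0 kcal/mol.

491 reactions counted for the class: a median correction of -2.2 kcal/mol, four in five between -2.9 kcal/mol and -1.4 kcal/mol; here it lies inside that range.

What to try on a further reaction of the class: take off 2.2 kcal/mol, allow a margin of 0.8 kcal/mol; at least four cases in five stayed inside that.

What the median correction gives here, 31.2 kcal/mol, misses the computed 31.4 kcal/mol by 0.2 kcal/mol: inside the margin.

How often such an estimate holds was counted on some computed cases of the class; for further cases it may hold less often.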